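`FC(F)(F)[C:2]1=[CH:8]CCC1.C[C:6](=[O:3])[O:1][OH:5]>>FC(F)(F)[C@:2]12CCC[C@H:8]1[O:5]2.C[C:6]([OH:3])=[O:1]`

`COC[C:2]1=[CH:8]CCC1.C[C:6](=[O:3])[O:1][OH:5]>>COC[C@:2]12CCC[C@H:8]1[O:5]2.C[C:6]([OH:3])=[O:1]`

One class holds both reactions shown: taken from left to right as drawn, either one is an epoxidation of an alkene by a peracid (the Prilezhaev reaction).

The single change between the two structures is the group on C2: the trifluoromethyl member has there a carbon bearing three fluorine atoms, the methoxymethyl member a methylene carbon bonded to an oxygen that bears a methyl group. The left-hand side of each reaction holds two molecules: a substituted cyclopentene with its ring double bond between C2 and C8, and the peracid, in which C6 carries O3 and O1, O1 is bonded to O5, and O5 carries H5. The right-hand side holds an epoxide fused to the five-membered ring, and acetic acid. In both reactions the right-hand side has three bonds that the left-hand side lacks: C2-O5 and C8-O5, which close the three-membered ring, and H5-O3, which makes the acid's hydroxyl group. O5-O1 and O5-H5 are gone. C2-C8 drops to a single bond, O1-C6 rises to a double bond, and C6-O3 drops to a single bond. On each side the changed group sits directly on C2, an atom whose bonds change, and next to C8.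

Neither the kind of energy nor the level changes: each number is an electronic reaction energy at B3LYP-D3(BJ)/def2-SVP; the four numbers rest on the structures optimised in the gas phase; a reaction energy is, for both members, the difference between the separate, relaxed molecules of the two sides, left-hand side subtracted from right-hand side; two reaction energies within 1.0 kcal/mol of each other are too close to call; otherwise the more negative one is named as the lower.

In the gas phase, -50.6 kcal/mol is computed as the reaction energy of the trifluoromethyl member, -53.1 kcal/mol as that of the methoxymethyl member: the methoxymethyl member is lower in reaction energy by 2.5 kcal/mol.

For the reaction energy in a conductor-like polarizable continuum model of acetonitrile the calculation returns -52.7 kcal/mol for the trifluoromethyl member and -55.1 kcal/mol for the methoxymethyl member; the two differ by 2.4 kcal/mol, with the methoxymethyl member the lower.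

Subtracting the trifluoromethyl member's reaction energy from the methoxymethyl member's gives the energy of a formal exchange: the methoxymethyl member's reaction forwards, the trifluoromethyl member's backwards.

The trifluoromethyl member's reaction energy shifts by -2.1 kcal/mol between the gas phase and the conductor-like model of acetonitrile; the methoxymethyl member's shifts by -2.0 kcal/mol; the difference between the two changes by 0.1 kcal/mol, from -2.5 kcal/mol to -2.4 kcal/mol.

The count for this class covers 570 pairs built from 412 reactions: a pair's difference changes by a median of 0.3 kcal/mol, against 2.7 kcal/mol for a reaction energy alone, both as sizes; in eight pairs out of ten the change is 0.8 kcal/mol or less; 314 pairs can be ranked in the gas phase, and in the conductor-like model of acetonitrile the ranking is unchanged in 288, reversed in none and lost, as too close, in 26; this pair is part of that count.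

Given a further pair from this class, take the difference as it stands in the gas phase and use that value in the conductor-like model of acetonitrile: eight pairs out of ten stay within 0.8 kcal/mol; the lower member stays the lower in 288 of 314 pairs that can be ranked; the 0.3 kcal/mol of a difference compares with 2.7 kcal/mol for a reaction energy on its own: at least double; what is measured is the change of medium, not the error of the continuum model.

This pair's own difference changes by 0.1 kcal/mol between the two settings, within the rule's 0.8 kcal/mol; in the gas phase as in the conductor-like model of acetonitrile, the lower reaction energy belongs to the methoxymethyl member.

How often such an estimate holds was counted on some computed cases of the class; for further cases it may hold less often.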